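How high is the barrier of the step in front of you? Here it is, as drawn: `[C@H:9]1([C@@H]([C@H](C)O)C(=O)N1)OC(=O)/C=C/c1ccc(cc1)OC.c1ccc2c(C([N:4](C2=O)[O:8])=O)c1>>C(/c1ccc(OC)cc1)=C\C(=O)O[C:9]1[C@@H]([C@@H](O)C)C(=O)N1.[N:4]1(C(=O)c2ccccc2C1=O)[OH:8]`. The drawing shows a hydrogen atom transfer to the phthalimide N-oxyl radical.

What has to change? C9-H9 breaks and H9-O8 forms. In the product, C9 bears no hydrogen, and O8 holds the former H9 as a hydroxyl group on N4.

Now look at the neighbours. The substrate carries a four-membered ring of three carbons and one nitrogen, with a carbonyl group in it. C9 is one of those ring carbons. Besides H9, it bears the ring nitrogen and an ester oxygen. The ester carries an alkene and a benzene ring with a methoxy group. On the other partner, N4 bears O8 and two carbonyl groups. Do the nitrogen and the oxygen on C9 make H9 easier to remove, or harder? And what do those two carbonyl groups mean for O8?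

How do the two changing bonds look in the three pictures? You begin with C9-H9 measuring 1.09 Å at the reactant end of the path. Between the two sides stands the saddle point, with an H9-O8 distance of 1.20 Å and C9-H9 at 1.35 Å at the saddle point. On the other side you have H9-O8 measuring 0.98 Å at the end of the path.

What about the bond behind the receiving oxygen? For N4-O8 you read N4-O8 measuring 1.25 Å at the reactant end of the path, N4-O8 measuring 1.33 Å at the saddle and N4-O8 measuring 1.36 Å at the product end.

Now for the energies: numbers mean gas-phase electronic energy, counted from the partners' complex. The source of energies and geometries is OrbMol v2, a neural network potential. The potential was fitted to ωB97M-V with def2-TZVPD. A small network taught on like steps at the potential's target DFT level adjusted the electronic energies and left the geometries unchanged.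

How high, then, is the climb? This step has a barrier that comes to 27.3 kcal/mol. And where does the step finish? The computation returns a reaction energy of 14.5 kcal/mol between the two end minima, where the products lie together as one complex. The start is one located arrangement of the partners, in one conformer, which need not be the lowest. Electronic energies contain no zero-point energy, and a hydrogen moves in this step. The drawing leaves out a hydrogen bond from the former H9 to a carbonyl oxygen (three bonds from C9), present at the end. Not drawn is a hydrogen bond at all three points, from a hydroxyl hydrogen that stays on its atom to a carbonyl oxygen (two bonds from N4).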